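Across `Fc1cccc(/[CH:3]=[CH:1]/[CH2:4][N:5]=[N+:2]=[N-:9])c1>>Fc1cccc([C@@H:3]([N:9]=[N+:2]=[N-:5])[CH:1]=[CH2:4])c1`, N9-C3 forms and N5-C4 breaks. As drawn, from left to right, this step is a [3,3]-sigmatropic shift of an allylic azide (Winstein rearrangement).

Reactant first, since I always lose track of the numbering here. `[N-:9]=[N+:2]=[N:5][CH2:4]/[CH:1]=[CH:3]/c1cccc(F)c1` is a three-carbon chain on a benzene ring, and the ring has a fluorine meta to that chain. C3 is the benzylic carbon: it bears one hydrogen and the aryl group, and a double bond joins it to C1. C1 bears one hydrogen and is joined by a single bond to C4. The double bond is drawn trans, with the aryl group and C4 on opposite sides. C4 is a methylene carbon and carries the azide through N5. The azide is a chain of three nitrogens in the order N5, N2, N9: N5 is bonded to carbon, N2 in the middle has the formal plus charge, and N9 at the open end has the formal minus charge.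

Now the changes. N5-C4 breaks, and C4 is left with no nitrogen on it. N9-C3 forms, joining the open end of the azide to the benzylic carbon. C1-C3 drops to a single bond, and C4-C1 rises to a double bond. Careful with the azide: N9-N2 and N2-N5 are drawn as double bonds on both sides of the arrow. No bond of the aromatic ring is on the list of changes.

What is new in `[CH2:4]=[CH:1][C@H:3]([N:9]=[N+:2]=[N-:5])c1cccc(F)c1`: a terminal vinyl group made of C1 and C4, and a stereocentre at C3, which now bears hydrogen, the aryl group, the vinyl group and N9. The azide is attached through N9, and N5 is its open end, with the formal minus charge.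

Gas phase, electronic energies, barriers from the reactant at its lowest located minimum; the geometries come from B3LYP-D3(BJ)/def2-SVP. This step's barrier is 25.5 kcal/mol at B3LYP-D3(BJ)/def2-SVP and 28.1 kcal/mol at ωB97M-V/def2-TZVP: it moves by +2.6 kcal/mol. The 46 steps of its class computed alike show +2.6 kcal/mol in the median for that change, eight of ten between +2.3 kcal/mol and +3.3 kcal/mol: this step lies inside that span. For a next step of this class computed alike: add the class's median to the barrier at B3LYP-D3(BJ)/def2-SVP and allow for 0.7 kcal/mol: in eight of ten or more of these steps the sum lay that near the barrier at ωB97M-V/def2-TZVP. For this step too the sum came within the allowance: 28.1 kcal/mol, 0.0 kcal/mol from its barrier at ωB97M-V/def2-TZVP; with nothing added the two barriers lie 2.6 kcal/mol apart; this step is itself among the 46 steps counted.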